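The forecaster's first thought, class, went to this drawing, and you should start there too: `N#CC[C:8]1=[CH:6][CH2:7][S:4][CH:9]=[CH:1]1>>N#CC/[C:8]([CH:6]=[CH2:7])=[CH:1]/[CH:9]=[S:4]`. Read it with me. The ring has six atoms: S4, C7, C6, C8, C1 and C9. C7 is the saturated ring carbon, bonded to S4 and to C6. C8 carries the cyanomethyl group, and the ring's double bonds are C6-C8 and C1-C9. What changes on the way to the right-hand side? S4-C7 breaks. C7-C6, C8-C1 and S4-C9 each rise to a double bond, while C6-C8 and C1-C9 each drop to a single bond.

The step drawn here, read from left to right, is a six-electron ring opening of a 2H-thiopyran, in which the bond from sulfur to the saturated ring carbon breaks, to an open-chain thiocarbonyl compound with a cis middle double bond.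

What would somebody with only these structures say? The forecaster reasoned that a carbon-sulfur double bond would be a poor replacement for a carbon-sulfur single bond plus a carbon-carbon pi bond, a mistaken tally, since the net trade is only a carbon-sulfur sigma bond for a carbon-sulfur pi bond. It reasoned that the open chain should lie above the ring. How would that shape the saddle point? The forecaster concluded that the transition state should be late, with a look nearer the product than the reactant. It expected S4-C7 to be stretched beyond a normal single bond at that point. And the barrier? The forecaster judged that two costs would feed it: the weak carbon-sulfur double bond of the product and the stretching of the carbon-sulfur bond.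

Now turn to the calculation. Unless something else is named, barriers are counted from the reactant at its lowest located minimum and given in electronic energy, in the gas phase, at PBE0-D3(BJ)/def2-SVP//B3LYP-D3(BJ)/def2-SVP. Does the medium matter for this step? Try two continuum media in turn. The barrier, counted from the reactant at its lowest located minimum, moves by 0.3 kcal/mol on the way from the gas phase into the SMD (solvation model based on density) continuum model of acetonitrile, at B3LYP-D3(BJ)/def2-SVP, in electronic energy: the two values count as about the same. The barrier, counted from the reactant at its lowest located minimum, moves by 0.1 kcal/mol on the way from the gas phase into the SMD (solvation model based on density) continuum model of toluene, at B3LYP-D3(BJ)/def2-SVP, in electronic energy: the two values count as about the same. What is the shape of the route? The path has a single stage. And where does it end, measured from its start? The calculation closes the step with a reaction energy of 20.6 kcal/mol at PBE0-D3(BJ)/def2-SVP//B3LYP-D3(BJ)/def2-SVP in the gas phase, in electronic energy, between the reactant and the product, each at its lowest located minimum.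

How high is the pass, and what does the choice of method do to it? In the calculation, keeping the structures of the saddle point and of the minima on both sides as B3LYP-D3(BJ)/def2-SVP gave them, the barrier in electronic energy above the reactant at its lowest located minimum in the gas phase is 25.7 kcal/mol at B3LYP-D3(BJ)/def2-SVP, 25.2 kcal/mol at B3LYP/6-31G(d), 25.2 kcal/mol at B3LYP-D3(BJ)/6-31G(d), 31.4 kcal/mol at PBE0-D3(BJ)/def2-TZVP and 30.2 kcal/mol at PBE0-D3(BJ)/def2-SVP. The blind forecast of 33.0 kcal/mol for the barrier in electronic energy above the reactant at its lowest located minimum at PBE0-D3(BJ)/def2-SVP//B3LYP-D3(BJ)/def2-SVP in the gas phase came out 2.8 kcal/mol too high.

Next, the geometry of that pass. The optimised structures have an S4-C7 distance of 1.84 Å at the reactant end of the path and an S4-C7 distance of 2.62 Å at the transition state. The forecast of 2.35 Å for S4-C7 came out 0.27 Å too short.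

What about the electrons at that point? By bond order is meant the Wiberg bond order in the IAO basis, by charge the IAO charge, at B3LYP-D3(BJ)/def2-SVP. The saddle point has a bond order of 0.30 for S4-C7 at the transition state. Around the chain of atoms, the calculation shows a bond order of 1.62 for S4-C9, a bond order of 1.60 for C7-C6 and a bond order of 1.46 for C8-C1. The same structure has a bond order of 1.28 for C6-C8 and a bond order of 1.32 for C1-C9.

Now look at the two atoms of the breaking bond. The path starts with S4 with a charge of 0.19 e at the reactant end of the path and arrives at S4 with a charge of -0.01 e at the transition state. Its partner starts as C7 with a charge of -0.31 e at the reactant end of the path and arrives as C7 with a charge of -0.20 e at the transition state.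

How far along is the breaking bond, then? S4-C7 has covered 76% of the way to its product bond order. The blind forecast that the transition state would be late holds: the transition state is late.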